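`C[C:7]1=[CH:4][C@H:6]([B:2]2OCCO2)[CH:9]=[CH:1]1`

The reactant is built on a five-membered carbon ring. The boron atom B2 carries two oxygen atoms, tied back by a two-carbon bridge, and sits on C6. C6 carries one hydrogen and is the one saturated ring carbon. Its ring neighbours are C4 and C9. C4 is double-bonded to C7, which bears the methyl group, and C9 is double-bonded to C1. The step as drawn runs `C[C:7]1=[CH:4][C@H:6]([B:2]2OCCO2)[CH:9]=[CH:1]1>>C[C:7]1=[CH:1][C@@H:9]([B:2]2OCCO2)[CH:6]=[CH:4]1`. B2-C9 forms and B2-C6 breaks. C6-C4 rises to a double bond, C1-C7 rises to a double bond, C9-C1 drops to a single bond and C7-C4 drops to a single bond.

The step drawn here, read from left to right, is a [1,5]-sigmatropic shift of a boryl group around a cyclopentadiene ring. The two sides of this step are mirror images of one molecule, which a drawing without stereo marks does not show: the step is degenerate.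

The forecaster reasoned that C9 was a ring neighbour of C6, so boron would only have to lean across. It argued that the empty p orbital on boron could engage both carbons at once in a bridged transition state. The oxygens on boron were thought to donate into that orbital. That donation should leave the bridged transition state less stabilised than for an unsubstituted boryl group and should keep the barrier from being negligible. The methyl group on C7 was thought to add only a small stabilisation. The forecaster concluded that moving boron from C6 to C9 would give the mirror-image arrangement. It inferred that reactant and product would be enantiomers of equal energy.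

Any height for this climb needs a stated convention: unless something else is named, barriers are counted from the reactant at its lowest located minimum and given in electronic energy, in the gas phase, at ωB97M-V/def2-TZVP//B3LYP-D3(BJ)/def2-SVP. The calculation finds a 14.1 kcal/mol barrier at ωB97M-V/def2-TZVP//B3LYP-D3(BJ)/def2-SVP in the gas phase, in electronic energy, above the reactant at its lowest located minimum. The blind forecast of 16.0 kcal/mol for the barrier in electronic energy above the reactant at its lowest located minimum at ωB97M-V/def2-TZVP//B3LYP-D3(BJ)/def2-SVP in the gas phase was 1.9 kcal/mol too high, which counts as a hit.

The path itself offers a second starting point, and the same saddle point carries a 14.0 kcal/mol barrier at ωB97M-V/def2-TZVP//B3LYP-D3(BJ)/def2-SVP in the gas phase, in electronic energy, above the minimum at the reactant end of the path.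

The same geometries can also be taken to other levels. The barrier in electronic energy above the reactant at its lowest located minimum in the gas phase, always with the saddle point and the minima on both sides as optimised at B3LYP-D3(BJ)/def2-SVP, comes to 13.6 kcal/mol at B3LYP-D3(BJ)/def2-SVP, 14.2 kcal/mol at B3LYP-D3(BJ)/6-31G(d), 15.4 kcal/mol at B3LYP-D3(BJ)/def2-TZVP, 10.3 kcal/mol at PBE0-D3(BJ)/def2-SVP and 14.1 kcal/mol at ωB97M-V/def2-TZVP. Taking the geometry's own level as the reference, from B3LYP-D3(BJ)/def2-SVP to B3LYP-D3(BJ)/6-31G(d)//B3LYP-D3(BJ)/def2-SVP the barrier, counted from the reactant at its lowest located minimum, moves by 0.6 kcal/mol: the two values count as about the same; both barriers are in electronic energy in the gas phase. Next, from B3LYP-D3(BJ)/def2-SVP to B3LYP-D3(BJ)/def2-TZVP//B3LYP-D3(BJ)/def2-SVP the barrier, counted from the reactant at its lowest located minimum, rises by 1.8 kcal/mol; both barriers are in electronic energy in the gas phase. For the third comparison, from B3LYP-D3(BJ)/def2-SVP to PBE0-D3(BJ)/def2-SVP//B3LYP-D3(BJ)/def2-SVP the barrier, counted from the reactant at its lowest located minimum, falls by 3.3 kcal/mol; both barriers are in electronic energy in the gas phase.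

The path closes with a reaction energy of 0.0 kcal/mol at ωB97M-V/def2-TZVP//B3LYP-D3(BJ)/def2-SVP in the gas phase, in electronic energy, between the minima at the two ends of the path. The geometry's own level returns a reaction energy of 0.0 kcal/mol at B3LYP-D3(BJ)/def2-SVP in the gas phase, in electronic energy, between the minima at the two ends of the path. The two species show a reaction energy of 0.0 kcal/mol at ωB97M-V/def2-TZVP//B3LYP-D3(BJ)/def2-SVP in the gas phase, in electronic energy, between the reactant and the product, each at its lowest located minimum. As to where the step ends, the blind forecast of 0.0 kcal/mol for the reaction energy in electronic energy between the reactant and the product, each at its lowest located minimum at ωB97M-V/def2-TZVP//B3LYP-D3(BJ)/def2-SVP in the gas phase was exactly right, which counts as a hit.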